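`[CH2:3]=[N+:5]=[N-:4].CN(C)C(=O)C[C:6]#[CH:9]>>CN(C)C(=O)C[C:6]1=[CH:9][CH2:3][N:5]=[N:4]1`

`[CH2:3]=[N+:5]=[N-:4].Fc1cc(F)cc(C[C:6]#[CH:9])c1>>Fc1cc(F)cc(C[C:6]2=[CH:9][CH2:3][N:5]=[N:4]2)c1`

The two reactions shown share their class: either one, taken from left to right as drawn, is a 1,3-dipolar cycloaddition of a diazo compound to an alkyne.

Both the dimethylcarbamoyl member and the 3,5-difluorophenyl member begin from one diazo molecule, in which C3 is bonded to N5 and N5 to the terminal N4. On each left-hand side this stands beside a terminal alkyne, with C6 and C9 as its triple-bonded carbons and a methylene carbon attached to C6. Each right-hand side is one molecule that contains a ring of five atoms.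

The ring runs from C6 through C9, C3, N5 and N4 and back to C6. Two bonds are new on the right-hand side: C3-C9 forms, and N4-C6 forms. C3-N5 drops to a single bond. C9-C6 is drawn triple on the left-hand side and double on the right-hand side. As drawn, no bond breaks.

The one group that is changed is the substituent on the methylene carbon: dimethylcarbamoyl in one member, 3,5-difluorophenyl in the other. On the left-hand side, that methylene carbon joins the group to alkyne carbon C6; on the right-hand side, it joins the group to ring atom C6. The group therefore sits not on an atom whose bonds change, but on a neighbour of one.

The structures of reactants and products were optimised once, at B3LYP-D3(BJ)/def2-SVP, and both levels use them; gas phase and electronic energy are common to the four reaction energies; which member has the lower, that is the more negative, reaction energy is said only for differences above 1.0 kcal/mol; either member's reaction energy is a difference between the separate, relaxed molecules of the two sides: right-hand side less left-hand side.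

Taken at B3LYP-D3(BJ)/def2-SVP, the reaction energy is -57.5 kcal/mol in the dimethylcarbamoyl member's case and -56.2 kcal/mol in the 3,5-difluorophenyl member's: a difference of 1.3 kcal/mol, and the dimethylcarbamoyl member lies lower.

At ωB97M-V/def2-TZVP, -58.6 kcal/mol is computed as the reaction energy of the dimethylcarbamoyl member, -58.5 kcal/mol as that of the 3,5-difluorophenyl member; the two differ by 0.1 kcal/mol: too close to call.

The difference, the 3,5-difluorophenyl member's reaction energy less the dimethylcarbamoyl member's, is itself a reaction energy: that of a formal exchange, the 3,5-difluorophenyl member's reaction run forwards and the dimethylcarbamoyl member's run backwards.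

Between B3LYP-D3(BJ)/def2-SVP and ωB97M-V/def2-TZVP the shifts in reaction energy are -1.1 kcal/mol for the dimethylcarbamoyl member, -2.3 kcal/mol for the 3,5-difluorophenyl member; the difference reads +1.3 kcal/mol at B3LYP-D3(BJ)/def2-SVP and +0.1 kcal/mol at ωB97M-V/def2-TZVP and so changes by 1.2 kcal/mol.

The count for this class covers 329 pairs built from 315 reactions: the median shift of a reaction energy is 2.5 kcal/mol in size, the median change of a difference 0.5 kcal/mol; eight in ten differences change by 1.6 kcal/mol or less; of 261 pairs with a lower member at B3LYP-D3(BJ)/def2-SVP, that member is still the lower at ωB97M-V/def2-TZVP in 236, the other one in 6, and the call is too close in 19; this pair was itself counted.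

If a further pair from the class is to be judged, carry the difference at B3LYP-D3(BJ)/def2-SVP over unchanged; eight times out of ten the difference at ωB97M-V/def2-TZVP lies within 1.6 kcal/mol of that; the lower member stays the lower in 236 of 261 pairs that can be ranked; single reaction energies are shifted at least twice as much, 2.5 kcal/mol against 0.5 kcal/mol in the median; the 1.6 kcal/mol reflects how the differences scatter, not how accurate either level is.

Carried over unchanged, this pair's difference would be off by 1.2 kcal/mol, within the 1.6 kcal/mol allowed; the dimethylcarbamoyl member lies lower at B3LYP-D3(BJ)/def2-SVP, while at ωB97M-V/def2-TZVP no lower member can be named.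

How often such an estimate holds was counted on some computed cases of the class; for further cases it may hold less often.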